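The groups at the reacting atoms can be read off the reaction as drawn: `CCOC(=O)C[N+:6]([B-:5](F)(F)[CH2:3][CH:1]=[CH2:7])=[CH2:8]>>CCOC(=O)C[N:6]([B:5](F)F)[CH2:8][CH2:7][CH:1]=[CH2:3]`. Boron B5 bears two fluorines and, through the methylene carbon C3, an allyl group whose far end is the methylene carbon C7, with the single hydrogen-bearing carbon C1 between them. Nitrogen N6 carries an arm ending in an ethyl ester group, and its double bond runs to C8, a methylene end with no substituent. As drawn, from left to right, this step is a transfer of the allyl group from boron to the imine carbon within the adduct of an allylborane with an imine, over a ring of six, giving an aminoborane.

What is each molecule? On the left stands one molecule with a boron-nitrogen bond, B5 formally negative and N6 formally positive. On the right stands one molecule with no formal charges, an aminoborane whose nitrogen N6 bears a four-carbon chain ending in the methylene carbon C3.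

Which bonds are new, and which are gone? The new bond is C7-C8, and it joins the two methylene ends named above. C3-B5 breaks, which takes the allyl carbon C3 off boron.

What happens to the double bonds? C7-C1 drops to a single bond, and C1-C3 rises to a double bond. N6-C8 drops to a single bond, and C8 now stands in the chain as a methylene group bonded to N6 and C7.

Throughout this class one molecule becomes another; the level is B3LYP-D3(BJ)/def2-SVP in the gas phase, for geometries and harmonic frequencies too; both reaction energies are taken between the reactant and the product, each at its lowest located minimum, the reactant side's energy being taken off the product side's; free energies are for ideal gases at 298.15 K, each species at 1 atm; the entropy term of a correction is minus that temperature times the change of entropy, so a loss of entropy gives it a plus sign. This step has an electronic reaction energy of -26.0 kcal/mol; in free energy it stands at -23.4 kcal/mol: a correction of +2.6 kcal/mol. The number of molecules stays the same, so translation and nearly all rotation carry over: the entropy term alone comes to +1.0 kcal/mol; beside the entropy term stands +1.6 kcal/mol of zero-point energy and thermal enthalpy. Over all 17,607 computed steps in which one molecule becomes another, whatever their class, none larger than 26 non-hydrogen atoms, the median of the corrections is +0.1 kcal/mol and four in five fall between -1.6 kcal/mol and +3.1 kcal/mol; where no class is known, the rule by the count of molecules adds nothing to the electronic reaction energy; keep a margin of 3.0 kcal/mol. The 192 steps counted for this class have their median correction at +1.5 kcal/mol, and four in five of the corrections lie between +0.5 kcal/mol and +2.6 kcal/mol; this step's own correction lies at the upper end of that range. To estimate the reaction energy in free energy of a further step of this class, add 1.5 kcal/mol to its electronic reaction energy and allow a margin of 1.1 kcal/mol, and at least four in five of the counted corrections lie that near the median; neither margin says how accurate a reaction energy is at this level: each measures the spread of the correction; 1.1 kcal/mol on a median correction of 1.5 kcal/mol: more than half: what the class adds for a further step is the direction of the correction more than a number. This step by the count of molecules: -26.0 kcal/mol unchanged, against -23.4 kcal/mol from the calculation, a gap of 2.6 kcal/mol, inside the count's margin of 3.0 kcal/mol. Worked with the class's median, -26.0 kcal/mol plus 1.5 kcal/mol comes to -24.5 kcal/mol, which lies 1.1 kcal/mol from the computed -23.4 kcal/mol, inside the class's margin of 1.1 kcal/mol; the nearer estimate is the class's.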